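`c1(C(=O)OC[C@@]2(CO2)c2[c:2]c(OC[CH:9]=[CH2:4])c(C=O)cc2OC(=O)C(C)C)ccccc1`

Two bonds concern me, C4-C2 and C4-C9, in `c1(C(=O)OC[C@@]2(CO2)c2[c:2]c(OC[CH:9]=[CH2:4])c(C=O)cc2OC(=O)C(C)C)ccccc1>>C1O[C@@]1(COC(=O)c1ccccc1)c1[c:2]2[CH2:4][CH:9]COc2c(cc1OC(=O)C(C)C)C=O`. I read the change off the drawing. C4-C2 forms. C4-C9 becomes single. No bond breaks as drawn. As drawn, the step is a six-membered ring closure by an aryl radical onto an allyl group.

Now the neighbours. C2 is the ring carbon that carries the radical. On one side it touches the ring carbon with the allyloxy group. On the other side it touches the ring carbon with the oxirane, and that oxirane also bears the benzoate arm. C4 is the terminal methylene of the allyl group. C9 is the inner alkene carbon. The ester of isobutyric acid and the aldehyde group sit elsewhere on the benzene ring, away from C2. In the product, C9 carries the radical. The new ring there has six members, and it includes the allyloxy oxygen.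

I fix the double bond as my reference: the reactant geometry has C4-C9 of length 1.32 Å at the reactant end. How close are C4 and C2 in the transition state? And what has C4-C9 done there? The calculation gives C4-C2 of length 2.36 Å at the transition state, beside a C4-C9 distance of 1.34 Å in the transition structure. I set the product next to that, with C4-C2 measuring 1.51 Å at the path's product end and a C4-C9 distance of 1.49 Å at the product end of the path.

Now I turn to energy. For the numbers that come next, gas-phase electronic energy is meant, measured from the path's first minimum. The energies and structures were taken from OrbMol v2, a neural network potential. How high is the climb? I get a barrier that comes to 7.4 kcal/mol. Where does the step land? It lands at a reaction energy of -36.8 kcal/mol between the minima at either end. The path began from a single initial conformer. The potential approximates ωB97M-V with def2-TZVPD.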